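A: The forecaster saw the structures, the bonds that change, the level and the medium, and it saw no number from the calculation.

B: Then give me the structures as it had them.

A: The step as drawn is `CCOc1ccc(-[c:2]2[n:7][s:3][c:5](=O)[o:8]2)o1>>CCOc1ccc([C:2]#[N+:7][S-:3])o1.O=[C:5]=[O:8]`. As drawn, from left to right, this step is a loss of carbon dioxide from a 1,3,4-oxathiazol-2-one to a nitrile sulfide.

B: Walk me round the ring on the left.

A: It has five atoms: C2, N7, S3, C5 and O8. C2 is joined to N7 and O8 inside the ring, and outside it C2 carries the furan ring with its ethoxy group. N7 is bonded to S3. C5 sits between S3 and O8 and carries the carbonyl oxygen.

B: And what has to happen to that ring?

A: C2-O8 breaks and S3-C5 breaks, so the ring comes apart into two molecules. On the right, C2 and N7 are drawn with a triple bond, N7 with a positive charge and S3 with a negative charge, and the furan ring stays on C2. C5 leaves with both its oxygens, and O8 is drawn doubly bonded to it.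

B: What did the forecaster make of the cost?

A: The forecaster reasoned that two ring bonds must be given up before the stability of the products arrives. It expected the substituent on C2 to lower the cost somewhat, by donating into the carbon-nitrogen bond that would become a triple bond.

B: And the geometry at the top of the path?

A: The forecaster pictured both breaking bonds stretched by a similar amount. It concluded that the transition state should sit near the middle of the path.

B: Then to the calculation. What separates the two ends?

A: Energies come in here. The level is PBE0-D3(BJ)/def2-SVP//B3LYP-D3(BJ)/def2-SVP in the gas phase and the energies are given in electronic energy, unless something else is named; a barrier is counted from the reactant at its lowest located minimum. The step carries a reaction energy of 20.4 kcal/mol in electronic energy between the separate, relaxed molecules of the two sides at PBE0-D3(BJ)/def2-SVP//B3LYP-D3(BJ)/def2-SVP in the gas phase.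

B: How high is the pass?

A: The calculation gives a barrier in electronic energy above the reactant at its lowest located minimum at PBE0-D3(BJ)/def2-SVP//B3LYP-D3(BJ)/def2-SVP in the gas phase that comes to 38.8 kcal/mol. The blind forecast of 33.0 kcal/mol for the barrier in electronic energy above the reactant at its lowest located minimum at PBE0-D3(BJ)/def2-SVP//B3LYP-D3(BJ)/def2-SVP in the gas phase came out 5.8 kcal/mol too low.

B: Now the bonds that break. Take the one at C2.

A: The optimised structures have C2-O8 measuring 1.37 Å at the reactant end of the path and C2-O8 measuring 2.04 Å at the transition state. The forecast of 1.95 Å for C2-O8 came out 0.09 Å too short, which counts as a hit.

B: And the bond from sulfur to the carbonyl carbon?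

A: Its computed values are S3-C5 measuring 1.79 Å at the reactant end of the path and S3-C5 measuring 2.10 Å at the transition state. Concerning the sulfur bond, the forecast of 2.25 Å for S3-C5 came out 0.15 Å too long, which counts as a hit. Even so, the stretching is more unequal than the forecaster pictured, with C2-O8 stretched more than S3-C5.

B: Is there a second measure of those bonds?

A: Bond orders are Wiberg bond orders in the IAO basis and charges are IAO charges, at B3LYP-D3(BJ)/def2-SVP. On that measure, the bond order of S3-C5 at the transition state, 0.59, is larger than that of C2-O8, 0.27.

B: And the bonds that end up multiple?

A: They stand at a bond order of 2.13 for C2-N7 at the transition state and a bond order of 1.51 for C5-O8.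

B: Where does the charge sit?

A: The oxygen in the ring carries -0.29 e on O8 at the reactant end of the path and then -0.44 e on O8 at the transition state. The carbonyl carbon carries 0.36 e on C5 at the reactant end of the path and then 0.49 e on C5 at the transition state. The sulfur carries 0.35 e on S3 at the reactant end of the path and then 0.14 e on S3 at the transition state. The carbon bearing the furan ring carries 0.30 e on C2 at the reactant end of the path and then 0.25 e on C2 at the transition state.

B: Does the path break into parts?

A: The path has a single stage.

B: How far has each bond come by the top?

A: C2-O8 has covered 74% of the way to its product bond order at the transition state, and S3-C5 has covered 43% of the way to its product bond order. On average the two breaking bonds stand at 58% of their change in bond order. Beside that stands a synchronicity of 0.74 at the transition state. Along the path S3-C5 lags behind C2-O8.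

B: Where on the path does that put the transition state?

A: The blind forecast that the transition state would be central holds: this is a central transition state.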